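Faced with `CC(C)[C:9]1=[C:10](C(C)(C)C)[O:4][C:2](=[O:7])[C:1]1=[O:8]>>CC(C)[C:9]([C:10](C(C)(C)C)=[O:4])=[C:1]=[O:8].[C-:2]#[O+:7]`, the forecaster thought of the two carbonyl groups side by side at C1 and C2 and judged that they should destabilize each other. As drawn, from left to right, this step is a loss of carbon monoxide from a furan-2,3-dione to an alpha-oxoketene. The reactant is a five-membered ring holding one oxygen and two neighbouring carbonyl groups. C9 carries an isopropyl group, C10 carries a tert-butyl group, and these two carbons share the double bond of the ring. C2 is tied to O4 and to C1, and it carries O7. O4-C2 breaks and C2-C1 breaks, and C2 leaves with O7 as carbon monoxide. What stays behind is an open chain. O4-C10 rises to a double bond, C9-C10 drops to a single bond, and C1-C9 rises to a double bond, while C2-O7 rises to a triple bond in the leaving carbon monoxide. That leaves C1 and O8 as the ketene end of the chain and O4 as a ketone oxygen on C10.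

The forecaster reasoned that the neighbouring carbonyls should help the ring to open. It argued that two bonds to one carbon must still be broken and that the energy from forming the ketene would arrive only late. It guessed a height for the barrier from that balance. The forecaster thought C2-C1 should be long and weak already in the reactant. It reasoned that this bond should stretch further at the transition state while O4 still held C2. It expected O4-C2 to stay the shorter of the two. The forecaster assumed that the ketene should still be bent at that point. It concluded that the transition state should be central.

In the calculation, the path runs in one stage. For the energies, the level is ωB97M-V/def2-TZVP//B3LYP-D3(BJ)/def2-SVP in the gas phase and the energies are given in electronic energy, unless something else is named; a barrier is counted from the minimum at the reactant end of the path. The climb itself is a barrier in electronic energy above the minimum at the reactant end of the path at ωB97M-V/def2-TZVP//B3LYP-D3(BJ)/def2-SVP in the gas phase that comes to 34.0 kcal/mol. The blind forecast of 32.0 kcal/mol for the barrier in electronic energy above the minimum at the reactant end of the path at ωB97M-V/def2-TZVP//B3LYP-D3(BJ)/def2-SVP in the gas phase came out 2.0 kcal/mol too low, which counts as a hit. The whole step comes with a reaction energy in electronic energy between the minima at the two ends of the path at ωB97M-V/def2-TZVP//B3LYP-D3(BJ)/def2-SVP in the gas phase that comes to 16.5 kcal/mol.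

Now the geometry of the ring. The optimised reactant has O4-C2 measuring 1.38 Å at the reactant end of the path, and next comes O4-C2 measuring 2.12 Å at the transition state. For this carbon-oxygen bond, the forecast of 1.80 Å for O4-C2 came out 0.32 Å too short. The carbon-carbon bond on the other side of C2 starts with C2-C1 measuring 1.55 Å at the reactant end of the path, and next comes C2-C1 measuring 2.18 Å at the transition state. The forecast of 2.00 Å for C2-C1 came out 0.18 Å too short. The saddle point has a single imaginary frequency of 194i cm-1. Of the stretching of the two breaking bonds in the imaginary mode, O4-C2 makes up 37%.

Bonding and charge are the next things a chemist would ask about. Here bond orders are Wiberg bond orders in the IAO basis and charges are IAO charges, at B3LYP-D3(BJ)/def2-SVP. The leaving carbon goes from C2 with a charge of 0.47 e at the reactant end of the path to C2 with a charge of 0.24 e at the transition state. The ring oxygen goes from O4 with a charge of -0.32 e at the reactant end of the path to O4 with a charge of -0.42 e at the transition state. The rest of the chain shows O4-C10 with a bond order of 1.63, C1-C9 with a bond order of 1.46 and C9-C10 with a bond order of 1.17. The two carbonyl bonds stand at C2-O7 with a bond order of 2.41 and C1-O8 with a bond order of 1.97. The two bonds that break show O4-C2 with a bond order of 0.21 and C2-C1 with a bond order of 0.28. The pair comes with a synchronicity of 0.92 at the transition state. Counted bond by bond, O4-C2 has made 80% of its change in bond order at the transition state, and C2-C1 has made 68% of its change in bond order. The guess that C2-C1 would stretch further while O4 still held C2 does not hold: O4-C2 is the more broken bond, though it stays the shorter. The two breaking bonds have made 74% of their change in bond order on average. The blind forecast that the transition state would be central does not hold: the saddle point is late.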